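The two cases differ in one group: the substituent on the sulfur of the anionic partner, a methyl group in the methanethiolate `C[S-]` and a phenyl ring in the thiophenolate `c1(ccccc1)[S-]`. The other reactant, the substrate `C1CC(c2ccc(N3CCC(n4c5c(c(C(=O)N(C)C)c(c(c5)Cl)Cl)nc4NC(C)C)CC3)cc2)(C#N)CCO1`, is common to both. As drawn, the methanethiolate member is `C1COCCC1(C#N)c1ccc(N2CCC(CC2)n2c(nc3c2c[c:5]([Cl:9])c(c3C(N(C)C)=O)Cl)NC(C)C)cc1.C[S-:6]>>CN(C(c1c(Cl)[c:5]([S:6]C)cc2n(c(nc12)NC(C)C)C1CCN(CC1)c1ccc(cc1)C1(CCOCC1)C#N)=O)C.[Cl-:9]` and the thiophenolate member is `C(C)(C)Nc1n(C2CCN(c3ccc(C4(CCOCC4)C#N)cc3)CC2)c2c(n1)c(c([c:5]([Cl:9])c2)Cl)C(N(C)C)=O.c1c(cccc1)[S-:6]>>c1(Cl)[c:5]([S:6]c2ccccc2)cc2n(c(NC(C)C)nc2c1C(N(C)C)=O)C1CCN(CC1)c1ccc(C2(C#N)CCOCC2)cc1.[Cl-:9]`. In each, the ring carbon C5 carries Cl9, one neighbouring ring carbon carries a second chlorine, and the other neighbour carries hydrogen. Each partner bears its negative charge on S6. C5-S6 forms and C5-Cl9 breaks. Of the three reacting atoms, S6 is the one that the change touches directly, as the methyl group or the phenyl ring is bonded to it; C5 and Cl9 belong to the common substrate. Each step is an attack of an anionic nucleophile at an aromatic carbon that carries a halogen.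

What does replacing the methyl group with the phenyl ring do to the barrier? What distances separate S6 and Cl9 from C5 at each saddle point? What reaction energy does each member have?

Counting starts at the two partners' complex, with gas-phase electronic energy. The neural network potential OrbMol v2 yielded the energies and coordinates. For this change of partner, from the methanethiolate member to the thiophenolate member the barrier goes up by 13.0 kcal/mol, from 26.7 kcal/mol to 39.7 kcal/mol. The barrier starts from a single conformer and arrangement of the partners, and a lower one is not ruled out.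

The change stands on S6. The bond to examine next is the one that S6 makes with C5, in the optimised saddle point of each member. There, C5-S6 at the transition state of the methanethiolate member, 2.29 Å, is longer than that bond at the transition state of the thiophenolate member, 2.19 Å.

The other bond at C5 is the one to the chlorine that is lost. How long is it in these two structures? In the calculation, C5-Cl9 at the transition state of the methanethiolate member, 1.81 Å, is shorter than that bond at the transition state of the thiophenolate member, 1.87 Å.

Now the products. With the methyl group on S6 the product is `C1C(n2c(nc3c(c([c:5](cc32)[S:6]C)Cl)C(N(C)C)=O)NC(C)C)CCN(c2ccc(C3(C#N)CCOCC3)cc2)C1`, and with the phenyl ring on S6 it is `c1c(ccc(c1)N1CCC(CC1)n1c2c[c:5](c(c(C(=O)N(C)C)c2nc1NC(C)C)Cl)[S:6]c1ccccc1)C1(C#N)CCOCC1`, each beside the chloride `[Cl-:9]`. In both products, S6 is bonded to C5, and Cl9 stands apart as the anion. Comparing the two members, the reaction energy from one end of the path to the other, the products lying together as one complex for the methanethiolate member, -47.1 kcal/mol, is lower than that for the thiophenolate member, -19.7 kcal/mol. The potential was fitted to ωB97M-V in def2-TZVPD. To match DFT on like steps, the energy of the saddle point was lowered by three tenths of a kcal/mol.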